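In `C[C:8]#[N+:2][CH2-:5].C[C:7](C)=[N:9]C1CC1>>C[C:8]1=[N:2][CH2:5][N:9](C2CC2)[C:7]1(C)C` two bonds have to be made, C8-C7 and C5-N9. In the same step C7-N9 drops to a single bond and C8-N2 drops to a double bond. One molecule, `C[C:8]#[N+:2][CH2-:5]`, carries a formal positive charge on N2 and a formal negative charge on C5, and its C8 is triply bonded to N2. The other, `C[C:7](C)=[N:9]C1CC1`, has C7 doubly bonded to N9, with two methyl groups on C7 and a cyclopropyl group on N9.

The second member of the pair has `C[C:7](C)=[N:9]c1ccoc1` in that role, with a 3-furyl group on N9 and all else as drawn. The change therefore sits directly on an atom that takes on a new bond, C5-N9. C8-C7, the other new bond, forms at C7, next to N9. What does this exchange do to the barrier? Does it reach C5-N9, at the atom that carries the group, and does it reach C8-C7 beside it? Does it reach the charges on the reacting atoms, or the energy at the end of the step?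

For the energies in this discussion, here the level is ωB97M-V/def2-TZVP//B3LYP-D3(BJ)/def2-SVP in the gas phase, energies are told in electronic energy and a barrier is measured from the separated molecules, save where something else is named. Between the two reactions, from the cyclopropyl member to the 3-furyl member the barrier in electronic energy above the separated molecules at ωB97M-V/def2-TZVP//B3LYP-D3(BJ)/def2-SVP in the gas phase goes down by 2.2 kcal/mol, from 8.2 kcal/mol to 6.0 kcal/mol.

The two transition states come next, and the bonds within them. For these, the bond orders are of Wiberg's kind, in the IAO basis and the charges are IAO charges, at B3LYP-D3(BJ)/def2-SVP. Where does each saddle point sit on the path? The transition state is early in both members. The bond at the changed atom is C5-N9, and then comes C8-C7: how far has each come in each member, and what charge do C5, C7 and N9 carry? The two members are about the same in the share of its change in bond order that C8-C7 has made, the share of its change in bond order that C5-N9 has made, the charge on C5, the charge on C7 and the charge on N9, all at the transition state. C8 remains to be set side by side. The optimised structures show C8 with a charge of 0.02 e at the transition state of the cyclopropyl member, beside C8 with a charge of 0.04 e at the transition state of the 3-furyl member.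

Where does the step end, once both new bonds stand? The reaction energy in electronic energy between the separate, relaxed molecules of the two sides at ωB97M-V/def2-TZVP//B3LYP-D3(BJ)/def2-SVP in the gas phase for the cyclopropyl member, -66.9 kcal/mol, and that for the 3-furyl member, -67.8 kcal/mol, are about the same.

The same pair can also be read at the level of the geometries, where the barrier in electronic energy above the separated molecules at B3LYP-D3(BJ)/def2-SVP in the gas phase for the 3-furyl member, 3.8 kcal/mol, is lower than that for the cyclopropyl member, 6.1 kcal/mol.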